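Frontier orbitals first, and the two molecules need names for that: partner A is `[CH2-:2][N+:1]#[C:6]c1ccc(C#N)cc1`, which bears N1, C2 and C6, and partner B is `CC[C:3](=[O:9])C(F)(F)F`, which bears C3 and O9. Partner A has the HOMO of partner A at -5.9 eV at B3LYP-D3(BJ)/def2-SVP and the LUMO of partner A at -2.3 eV at B3LYP-D3(BJ)/def2-SVP. Partner B has the HOMO of partner B at -7.7 eV at B3LYP-D3(BJ)/def2-SVP and the LUMO of partner B at -1.7 eV at B3LYP-D3(BJ)/def2-SVP. Which pairing of an occupied orbital with an empty one lies closer? The gap from the HOMO of partner B to the LUMO of partner A at B3LYP-D3(BJ)/def2-SVP, 5.4 eV, is larger than the gap from the HOMO of partner A to the LUMO of partner B at B3LYP-D3(BJ)/def2-SVP, 4.2 eV.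

Now the drawn step: `N#Cc1ccc([C:6]#[N+:1][CH2-:2])cc1.CC[C:3](C(F)(F)F)=[O:9]>>CC[C@:3]1(C(F)(F)F)[C:6](c2ccc(C#N)cc2)=[N:1][CH2:2][O:9]1`. The step drawn here, read from left to right, is a 1,3-dipolar cycloaddition of a nitrile ylide to a carbonyl group.

Reading the structures: C6 carries the benzene ring with its para cyano group and is bonded to N1, and N1 is bonded to C2, the methylene end. N1 bears the formal positive charge, C2 the formal negative one. In partner B, C3 carries an ethyl group and a trifluoromethyl group and is double-bonded to O9. Two bonds form, C6-C3 and C2-O9, and a five-membered ring closes through C3, C6, N1, C2 and O9. C3-O9 drops to a single bond, and N1-C6 drops from a triple to a double bond.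

Open questions: how long are the two new bonds at the transition state, does one run ahead of the other, and where on the path does that structure lie? Which partner hands over electrons? How high is the barrier, and where does the step end?

Lengths come before anything else. The saddle point has C6-C3 at 2.18 Å and C2-O9 at 2.37 Å at the transition state. For scale, compare C6-C3 at 1.55 Å at the product end of the path and C2-O9 at 1.42 Å.

How far has each bond come? The bond orders are of Wiberg's kind, in the IAO basis and the charges are IAO charges, at B3LYP-D3(BJ)/def2-SVP. The optimised structure has C6-C3 with a bond order of 0.34 at the transition state and C2-O9 with a bond order of 0.16. Two of the bonds already present, both part of the final ring, stand at C3-O9 with a bond order of 1.60 and C2-N1 with a bond order of 1.61. C6-C3 has covered 30% of the way to its product bond order, and C2-O9 has covered 15% of the way to its product bond order. At the transition state, C2-O9 is less advanced than C6-C3. On average the two forming bonds stand at 22% of their change in bond order at the transition state, and the transition state is early.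

Which way does charge flow once the partners meet? Partner A has given up 0.29 e of charge at the transition state, and partner B has taken up 0.29 e of charge at the transition state. On the methylene end, C2 carries -0.22 e on C2 at the reactant end of the path and -0.11 e on C2 at the transition state. O9 carries -0.40 e on O9 at the reactant end of the path and -0.48 e on O9 at the transition state.

Now the climb. Unless something else is named, barriers are counted from the complex of the two partners and given in electronic energy, in the gas phase, at M06-2X/def2-TZVP//B3LYP-D3(BJ)/def2-SVP. The calculation gives a barrier that comes to 2.9 kcal/mol above the complex of the two partners, in electronic energy at M06-2X/def2-TZVP//B3LYP-D3(BJ)/def2-SVP in the gas phase.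

And where does the step end? Next comes a -54.6 kcal/mol reaction energy between the minima at the two ends of the path, in electronic energy at M06-2X/def2-TZVP//B3LYP-D3(BJ)/def2-SVP in the gas phase.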